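`CC(=O)C[CH2:2][N+:9]#[C-:8]`

The forecaster pictured a migration: C2 should leave the nitrogen end of the isocyanide and attach to its carbon end.

The structures as drawn are `[C-:8]#[N+:9][CH2:2]CC(C)=O` and `CC(=O)C[CH2:2][C:8]#[N:9]`. In the first, C2 is bonded to N9, and N9 is triply bonded to the terminal C8. In the second, C2 is bonded to C8, and C8 is triply bonded to N9. So C2-C8 forms and C2-N9 breaks. The rest of the chain and the ketone keep all their bonds.

As drawn, from left to right, this step is a rearrangement of an isocyanide to a nitrile.

How high should the climb be? The forecaster judged that the ketone at the far end of the chain would hardly take part, so the barrier should be close to that of a plain primary alkyl isocyanide. It reasoned that the triple bond must bend and that C2 must become partly carbanionic and bridged, which should cost energy. The forecaster concluded that this barrier would sit where the barriers of such migrations sit.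

What should the transition state look like? The forecaster pictured a bridged species with C2 spanning the carbon-nitrogen unit. Both partial bonds were expected to be long. The forecaster reasoned that carbon is larger than nitrogen, so C2-C8 should be a bit longer than C2-N9 at equal progress. The breaking bond should also be stretched well beyond its starting length.

And where on the path should that structure stand? The forecaster reasoned that a strongly exothermic step would push the transition state early. It argued that the bridged geometry would force both partial bonds to be present. The forecaster concluded that the transition state would be central.

Now to the energies. Energies are given in enthalpy at ωB97X-D/def2-TZVP//B3LYP-D3(BJ)/def2-SVP in the gas phase, unless something else is named, and a barrier is counted from the reactant at its lowest located minimum.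

The calculation gives a barrier in enthalpy above the reactant at its lowest located minimum at ωB97X-D/def2-TZVP//B3LYP-D3(BJ)/def2-SVP in the gas phase that comes to 38.5 kcal/mol. The blind forecast of 38.0 kcal/mol for the barrier in enthalpy above the reactant at its lowest located minimum at ωB97X-D/def2-TZVP//B3LYP-D3(BJ)/def2-SVP in the gas phase lies 0.5 kcal/mol under the calculated value and counts as a hit.

For the step as a whole, the two sides differ by a -21.4 kcal/mol reaction energy in enthalpy between the separate, relaxed molecules of the two sides at ωB97X-D/def2-TZVP//B3LYP-D3(BJ)/def2-SVP in the gas phase.

Does anything stand between the two ends? The path has a single stage. Its saddle point carries a single imaginary frequency of 454i cm-1.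

Next, the geometry of that saddle point, beginning with the bond that breaks. This bond starts out with a C2-N9 distance of 1.42 Å at the reactant end of the path and reaches a C2-N9 distance of 1.85 Å at the transition state. The forecast of 1.85 Å for C2-N9 is exactly the calculated value and counts as a hit.

The new bond comes next. The optimised structure has a C2-C8 distance of 1.80 Å. The forecast of 1.95 Å for C2-C8 is 0.15 Å longer than the calculated value and counts as a hit. The path ends with a C2-C8 distance of 1.46 Å at the product end of the path.

One question remains, and it needs a measure of bonding beside the distances. By bond order is meant the Wiberg bond order in the IAO basis, by charge the IAO charge, at B3LYP-D3(BJ)/def2-SVP. The saddle point shows a bond order of 0.45 for C2-N9 at the transition state and a bond order of 0.55 for C2-C8. C2-N9 stands at 56% of its change in bond order, and C2-C8 stands at 50% of its change in bond order. On average the two forming and breaking bonds stand at 53% of their change in bond order. The motion across the saddle point involves both bonds: C2-N9 makes up 58% of the stretching of the two forming and breaking bonds in the imaginary mode, and C2-C8 makes up 42% of the stretching of the two forming and breaking bonds in the imaginary mode.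

Where, then, does the transition state stand on the path? The blind forecast that the transition state would be central holds: the transition state is central.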